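`CC[C:2]#[N+:3][CH2-:7].Fc1ccc([C:4]#[CH:1])cc1>>CC[C:2]1=[N:3][CH2:7][CH:1]=[C:4]1c1ccc(F)cc1`

`CC[C:2]#[N+:3][CH2-:7].CC[C:4]#[CH:1]>>CC[C:2]1=[N:3][CH2:7][CH:1]=[C:4]1CC`

The two reactions drawn here belong to one class: read from left to right, each is a 1,3-dipolar cycloaddition of a nitrile ylide to an alkyne.

Both reactions share one nitrile ylide, in which the methylene end C7 is bonded to N3, N3 is triply bonded to C2, and C2 carries an ethyl group. Both also share the reacting alkyne unit: C4 is triply bonded to C1, and the terminal carbon C1 bears one hydrogen. In each reaction two bonds form, C2-C4 and C7-C1, and no bond is drawn as breaking. C4-C1 is drawn as a triple bond on the left and as a double bond on the right, and the carbon-nitrogen triple bond of the ylide is drawn as a double bond in the product. The atoms C2, N3, C7, C1 and C4 make up a five-membered ring. One group is changed: the group on C4, an atom at which a new bond forms. In the 4-fluorophenyl member it is a benzene ring attached through one carbon, with fluorine on the ring carbon opposite that attachment; in the ethyl member it is an ethyl group. Each product is a ring with one nitrogen: C7 remains a methylene, C1 keeps its hydrogen, C2 keeps its ethyl group, and C4 keeps the varied group.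

The barriers are given at B3LYP-D3(BJ)/def2-SVP, in the gas phase, all of them; the two barriers have the same kind of zero: the separated molecules; each structure is optimised at B3LYP-D3(BJ)/def2-SVP, and the harmonic frequencies are computed on it at the same level; which barrier is the lower is said only for gaps over 1.0 kcal/mol; a zero-point-corrected energy holds the electronic energy and the zero-point energy of the harmonic vibrations.

In electronic energy, the 4-fluorophenyl member has a barrier of 4.2 kcal/mol and the ethyl member one of 6.1 kcal/mol; between the two lies a gap of 1.9 kcal/mol, the 4-fluorophenyl member being the lower.

For the 4-fluorophenyl member the barrier in the zero-point-corrected energy is 4.7 kcal/mol, for the ethyl member it is 6.8 kcal/mol: the 4-fluorophenyl member has the lower barrier, by 2.1 kcal/mol.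

With the change of the kind of energy the 4-fluorophenyl member's barrier moves by +0.5 kcal/mol and the ethyl member's by +0.7 kcal/mol; the gap between the two, counted as the ethyl member's barrier less the 4-fluorophenyl member's, changes from +1.9 kcal/mol to +2.1 kcal/mol, by 0.2 kcal/mol.

With 242 pairs of 245 reactions of this class counted, a gap moves by 0.2 kcal/mol in the median where a barrier moves by 0.9 kcal/mol (sizes alone), and by 0.4 kcal/mol or less in eight pairs of ten; the order that is called in electronic energy, in 167 pairs, stands in the zero-point-corrected energy in 161, is turned round in none and is too close to call in 6; this pair is one of those counted.

When a further pair of the class is taken up, carry the gap over from electronic energy to the zero-point-corrected energy unchanged and allow 0.4 kcal/mol, which covers eight cases of ten; against a gap's 0.2 kcal/mol, a barrier's own median move is 0.9 kcal/mol: twice as much or more; what is counted is what the change of the kind of energy does to a pair's gap, not the error of the harmonic treatment.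

Here the gap moves by 0.2 kcal/mol, which is within the allowance of 0.4 kcal/mol; the 4-fluorophenyl member has the lower barrier in electronic energy and in the zero-point-corrected energy alike: the order holds.

How often such an estimate holds was counted on some computed cases of the class; for further cases it may hold less often.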